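What does this ring with three nitrogens do to the alkene, and how high is the barrier for that step?

Look at the reaction as drawn, `[cH:3]1[cH:4][n:8][n:1][cH:11][n:6]1.CC(C)C[CH:10]=[CH2:7]>>CC(C)C[C@@H:10]1[C@@H:11]2[N:1]=[N:8][C@@H:4]([CH:3]=[N:6]2)[CH2:7]1`: the two bonds to be made are C4-C7 and C11-C10, and no bond breaks outright. Everything else is a change of bond order inside the two molecules.

Take the ring, `[cH:3]1[cH:4][n:8][n:1][cH:11][n:6]1`, and walk around it: C3, C4, N8, N1, C11, N6, and back to C3. Going from C4 to C11 passes two atoms either way round, N8 and N1 on one side, C3 and N6 on the other. Those two carbons are the only ring atoms that gain a new bond. Now the alkene, `CC(C)C[CH:10]=[CH2:7]`: C7 is its methylene end, and C10 carries the isobutyl group. The product, `CC(C)C[C@@H:10]1[C@@H:11]2[N:1]=[N:8][C@@H:4]([CH:3]=[N:6]2)[CH2:7]1`, tells us which carbon goes where: C7 is bonded to C4, and C10 is bonded to C11, the ring carbon between N1 and N6.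

Now go round the bonds. C7-C10 drops to a single bond. N8-N1 rises to a double bond, and so does C3-N6. C4-N8, C3-C4, N1-C11 and C11-N6 each drop to a single bond. The result is a bicyclic skeleton: C4 and C11 are bridgeheads joined by three two-atom bridges, N8-N1, C3-N6 and C7-C10. C4, C11 and C10 each end up with four single bonds and are stereocentres as drawn. Nothing leaves in this step: the product holds every atom of both molecules.

What remains is the height of the barrier on the way to that skeleton.

Energies are electronic, at B3LYP-D3(BJ)/def2-SVP; the barrier is counted from the complex of the two partners; each number in a solvent rests on single points at the gas-phase geometries and is set against the gas phase; 0.5 kcal/mol or less counts as about the same.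

For this step the calculation finds a barrier of 21.4 kcal/mol in the gas phase.

In the conductor-like model acetonitrile lowers the barrier by 1.1 kcal/mol and toluene lowers it by 0.6 kcal/mol.

In SMD acetonitrile lowers the barrier by 0.3 kcal/mol and toluene raises it by 0.7 kcal/mol: the first counts as about the same as in the gas phase.

The two continuum models part most for toluene: SMD gives a barrier 1.3 kcal/mol higher than the conductor-like model.

By charge is meant the IAO charge.

The labelled atoms are C3, C4, N8, N1, C11 and N6 of the ring and C7 and C10 of the alkene, and at them C4-C7 and C11-C10 form, N8-N1 and C3-N6 rise to double bonds, and C4-N8, N1-C11, C3-C4, C11-N6 and C7-C10 drop to single bonds.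

At the transition state the labelled atoms bear about as much charge, signs aside, as at the reactant end of the path.

Take 100 steps computed alike whose labelled atoms bear about as much charge, signs aside, at the transition state: acetonitrile in the conductor-like model lowers the barrier in 51 of them, leaves it about the same in 33 and raises it in 16; this step is among the 51 with the lower barrier; in SMD acetonitrile leaves this step's barrier about the same.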